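`c1c(ccc(F)c1[C@H](Nc1ccn2ncc([NH:5][C:7]([N:1]3[CH2:2][CH2:6][CH2:3][C@H:9]([CH2:8]3)[CH2:4]O)=O)c2n1)C)F`

Beside the moving atoms sit the urea on N1 and the hydroxymethyl group on C9. The carbonyl carbon C7 is bonded to N1 and to N5, and N5 leads out to the fused aromatic ring system, while C4 is the hydroxymethyl carbon bonded to C9. The molecule is drawn here: `c1c(ccc(F)c1[C@H](Nc1ccn2ncc([NH:5][C:7]([N:1]3[CH2:2][CH2:6][CH2:3][C@H:9]([CH2:8]3)[CH2:4]O)=O)c2n1)C)F`. Its moving part is the ring path from C2 through C6, C3, C9 and C8 to N1, and the bond N1-C2 closes that path. The fluorine-bearing benzene ring lies beyond the fused system, attached through an amine nitrogen and a methyl-bearing carbon. No bond forms or breaks: this is a piperidine ring passing out of its chair. The answer rests on one method for every form along the path. The geometries and energies rest on the neural network potential OrbMol v2.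

The forecaster reasoned that N1, bearing the urea carbonyl, was nearly planar and conjugated, which flattened the ring there, removed some torsional strain and placed the crossing point slightly below that of cyclohexane. It judged that the urea plane had to stay intact, leaving the ring to pivot mainly about C6, C3 and C9 while C2 and C8 stayed near that plane. It saw C4 starting equatorial and settling pseudo-equatorial or isoclinal in the twist-boat, clear of any flagpole contact, for only a slight added cost. It took the strain between the urea and the neighbouring ring hydrogens at C8 to change little. It allowed the hydroxyl a reach toward the urea oxygen, but counted only a slight offset, since the start might enjoy the same contact. It finally placed the twist-boat a bit below the usual height above the chair and left the remote aromatic portion as a spectator.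

The chair is the one in which C4 on C9 is equatorial. The two minima are a chair and a boat-like form. Three geometric readings follow this passage along the path. The sum of the three bond angles at N1 goes from about 355° in the chair to 360° in the transition state and to about 360° in the boat-like form. The ring's puckering amplitude reads 0.61 Å at the transition state, against 0.55 Å in the chair and 0.74 Å in the boat-like form. At the transition state the tilt about C7-N1, counted from flat, comes to about 5°.

The energies complete the answer. Energies are gas-phase electronic energy, measured from the starting form. The passage demands a climb of 5.7 kcal/mol to the saddle point. The path started from one initial conformer. For the barrier the guess came to 10.0 kcal/mol, 4.3 kcal/mol too high. The end lies 1.4 kcal/mol above the start. The step ends short of the opposite chair, which was not calculated. The boat-like form faces a return barrier of 4.3 kcal/mol. The potential approximates ωB97M-V/def2-TZVPD. On the end minus the start the forecaster said 5.0 kcal/mol, which is 3.6 kcal/mol too high.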